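Start from what is drawn. In `Brc1ccc([C:2]#[C:8][CH2:6][O:3][CH:9]=[CH2:7])cc1` the alkyne carbon C2 carries the bromophenyl ring, with the bromine at the opposite end of that ring. C8 is the other alkyne carbon, and the methylene C6 links it to the ether oxygen O3. On the other side of O3 sits the vinyl group, C9 and then the terminal methylene C7. The product is `Brc1ccc([C:2]([CH2:7][CH:9]=[O:3])=[C:8]=[CH2:6])cc1`. Reading one against the other: C7-C2 forms and O3-C6 breaks. C9-O3 rises to a double bond, giving the aldehyde, and C6-C8 rises to a double bond. C7-C9 drops to a single bond, and C2-C8 drops from a triple bond to a double bond. The reacting atoms form a ring of six atoms at the transition state.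

Now the blind view, from structures only. The forecaster reasoned that bending the linear alkyne toward the allene shape would cost energy. It reasoned that overlap at C2 would be poor, so the climb should be demanding. The forecaster thought the aryl group on C2 would help somewhat, and it thought the bromine would be too remote to count. For the reaction energy, the forecaster argued that the new carbonyl should pull the step toward the product. It expected the change from aryl alkyne to allene to take back a part of that pull.

Convention for my own later use: barriers are counted from the minimum at the reactant end of the path; unless something else is named they are given in electronic energy, in the gas phase, at ωB97M-V/def2-TZVP//B3LYP-D3(BJ)/def2-SVP. For the saddle point the calculation gives a 32.9 kcal/mol barrier in electronic energy above the minimum at the reactant end of the path at ωB97M-V/def2-TZVP//B3LYP-D3(BJ)/def2-SVP in the gas phase. On the climb, the blind forecast of 29.0 kcal/mol for the barrier in electronic energy above the minimum at the reactant end of the path at ωB97M-V/def2-TZVP//B3LYP-D3(BJ)/def2-SVP in the gas phase came out 3.9 kcal/mol too low. The two ends of the path are joined by a reaction energy in electronic energy between the minima at the two ends of the path at ωB97M-V/def2-TZVP//B3LYP-D3(BJ)/def2-SVP in the gas phase that comes to -20.6 kcal/mol. The blind forecast of -11.0 kcal/mol for the reaction energy in electronic energy between the minima at the two ends of the path at ωB97M-V/def2-TZVP//B3LYP-D3(BJ)/def2-SVP in the gas phase came out 9.6 kcal/mol too high.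

Next, the same saddle point in other kinds of energy. With vibrations at their lowest level counted in, going from electronic energy to electronic energy with zero-point energy at B3LYP-D3(BJ)/def2-SVP in the gas phase lowers the barrier, counted from the minimum at the reactant end of the path, by 1.7 kcal/mol. The enthalpy of activation is the enthalpy of the transition state minus that of the starting minimum, thermal terms included. Here going from electronic energy to enthalpy at B3LYP-D3(BJ)/def2-SVP in the gas phase lowers the barrier, counted from the minimum at the reactant end of the path, by 2.1 kcal/mol. The harmonic treatment yields a 33.2 kcal/mol barrier in free energy (harmonic, 1 atm) above the minimum at the reactant end of the path at ωB97M-V/def2-TZVP//B3LYP-D3(BJ)/def2-SVP in the gas phase. Treating the low modes after Grimme leaves a 32.3 kcal/mol barrier in free energy (low modes after Grimme, 1 atm) above the minimum at the reactant end of the path at ωB97M-V/def2-TZVP//B3LYP-D3(BJ)/def2-SVP in the gas phase. At the other standard state I find a 32.3 kcal/mol barrier in free energy (low modes after Grimme, 1 M) above the minimum at the reactant end of the path at ωB97M-V/def2-TZVP//B3LYP-D3(BJ)/def2-SVP in the gas phase.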